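The question: how high is the barrier of the step `CCC[C:2](=[O:7])[CH2:9][B:1]1OCCCO1>>CCC[C:2]([O:7][B:1]1OCCCO1)=[CH2:9]`, how long are the changing bonds at its transition state, and where along the path does that transition state stand?

At the first look the forecaster reasoned that the two ring oxygens would donate into the empty p orbital of B1 and leave that boron a weak electrophile. A weak first contact between O7 and B1 should then raise the barrier. The forecaster assumed that the migrating boron could accept the geometry of the move at a small angular cost. The forecaster reasoned that the bonds involved would be long and polarizable. The forecaster judged that the propyl group on C2 would have little influence. The forecaster inferred a single figure for the barrier from these points. The forecaster expected B1-C9 to be stretched well beyond its normal length at the transition state. B1-O7 should stay well beyond its length in the product at that same point. The forecaster argued that a downhill step with considerable rehybridization at both ends should have a central transition state.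

As drawn, from left to right, this step is a 1,3-shift of boron from carbon to oxygen in an alpha-boryl ketone. In `CCC[C:2](=[O:7])[CH2:9][B:1]1OCCCO1` boron is bonded to C9 and to the two oxygens of a six-membered ring, and C9 is joined to the carbonyl carbon C2, which also bears the propyl group. C2 sits between C9 and O7, so boron travels from one end of a three-atom chain to the other. The product `[CH2:9]=[C:2](CCC)[O:7][B:1]1OCCCO1` carries boron on O7, and both ring oxygens stay on boron in the drawing. Across the path B1-O7 forms and B1-C9 breaks, while C9-C2 rises to a double bond and C2-O7 drops to a single bond. The path has a single stage.

Begin with the geometry. The bond that has to break starts as B1-C9 measuring 1.58 Å at the reactant end of the path. The computed geometry then shows B1-C9 measuring 1.82 Å at the transition state. The forecast of 2.10 Å for B1-C9 proved 0.28 Å too long. On the oxygen side the same structure has B1-O7 measuring 1.57 Å. The forecast of 1.82 Å for B1-O7 proved 0.25 Å too long. The new bond ends as B1-O7 measuring 1.37 Å at the product end of the path.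

Lengths alone leave open how far each bond has come, and the electron count comes next. The charges are IAO charges and the bond orders are of Wiberg's kind, in the IAO basis, at B3LYP-D3(BJ)/def2-SVP. The two bonds at boron carry a bond order of 0.66 for B1-O7 at the transition state and a bond order of 0.59 for B1-C9. Along the chain of carbon and oxygen the calculation has a bond order of 1.23 for C9-C2 and a bond order of 1.42 for C2-O7. The carbonyl oxygen starts with -0.42 e on O7 at the reactant end of the path and moves to -0.33 e on O7 at the transition state. The boron atom starts with 0.49 e on B1 at the reactant end of the path and comes to 0.53 e on B1 at the transition state. The methylene carbon starts with -0.46 e on C9 at the reactant end of the path and comes to -0.49 e on C9 at the transition state.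

How far along is the transition state? B1-O7 stands at 61% of its change in bond order, and B1-C9 stands at 36% of its change in bond order. On average the two forming and breaking bonds stand at 49% of their change in bond order. The blind forecast that the transition state would be central holds: this is a central transition state. At the transition state, B1-C9 is less advanced than B1-O7.

The energies remain. What follows is free energy (harmonic, 1 M) at ωB97M-V/def2-TZVP on geometries from B3LYP-D3(BJ)/def2-SVP in the gas phase, with each barrier counted from the minimum at the reactant end of the path, wherever nothing else is named. The step as drawn comes with a reaction energy of -8.1 kcal/mol at ωB97M-V/def2-TZVP//B3LYP-D3(BJ)/def2-SVP in the gas phase, in free energy (harmonic, 1 M), between the minima at the two ends of the path. The surrounding medium is the next point on the barrier. At B3LYP-D3(BJ)/def2-SVP, in electronic energy, the SMD (solvation model based on density) continuum model of acetonitrile in place of the gas phase moves the barrier, counted from the reactant at its lowest located minimum, by 0.6 kcal/mol: the two values count as about the same. At B3LYP-D3(BJ)/def2-SVP, in electronic energy, the SMD (solvation model based on density) continuum model of toluene in place of the gas phase moves the barrier, counted from the reactant at its lowest located minimum, by 0.6 kcal/mol: the two values count as about the same. The height itself is the last point. Keeping the structures of the saddle point and of the minima on both sides as B3LYP-D3(BJ)/def2-SVP gave them, the barrier in free energy (harmonic, 1 M) above the minimum at the reactant end of the path in the gas phase is 26.5 kcal/mol at B3LYP-D3(BJ)/def2-SVP, 23.9 kcal/mol at M06-2X/6-31G(d), 24.7 kcal/mol at PBE0-D3(BJ)/def2-TZVP, 28.6 kcal/mol at ωB97X-D/6-311+G(d,p) and 25.1 kcal/mol at ωB97M-V/def2-TZVP. The blind forecast of 22.0 kcal/mol for the barrier in free energy (harmonic, 1 M) above the minimum at the reactant end of the path at ωB97M-V/def2-TZVP//B3LYP-D3(BJ)/def2-SVP in the gas phase proved 3.1 kcal/mol too low.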